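Two bonds have to be made and two broken in `[BH3-:8][NH3+:4].CC(C)(c1ccco1)[CH:6]=[O:5]>>[BH2:8][NH2:4].CC(C)(c1ccco1)[CH2:6][OH:5]`: H4-O5 and H8-C6 form, while H4-N4 and B8-H8 break. As drawn, from left to right, this step is a transfer of two hydrogens from an amine borane to a carbonyl group. The amine borane `[BH3-:8][NH3+:4]` has B8 joined to N4 by a single bond. B8 carries three hydrogens, H8 among them, and N4 carries three, H4 among them. Each of these two atoms has four neighbours, and as drawn B8 bears a formal negative charge and N4 a formal positive one. Beside H8, B8 bears two other hydrogens; beside H4, N4 bears two other hydrogens. Neither atom carries a carbon group. The carbonyl partner `CC(C)([CH:6]=[O:5])c1ccco1` is an aldehyde. Its C6 is joined to O5 by a double bond and also carries one hydrogen and a quaternary carbon. That quaternary carbon stands next to the reacting atom C6 and bears two methyl groups and a furan ring, attached through the ring carbon next to the ring oxygen. The furan is a five-membered ring with one oxygen atom. O5 bears nothing beyond C6 in the aldehyde.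

H8 passes from B8 to C6, and H4 passes from N4 to O5. The two hydrogens leave neighbouring atoms of the amine borane, B8 and N4, and arrive at neighbouring atoms of the carbonyl group, C6 and O5. Across the step, C6-O5 drops to a single bond. C6 ends with four neighbours: O5, the former H8, the hydrogen it had in the aldehyde, and the quaternary carbon. O5 ends with two neighbours, C6 and the former H4. The product `CC(C)(CO)c1ccco1` is a primary alcohol that keeps the quaternary carbon, both methyl groups and the furan ring as they were drawn in the aldehyde. The other product, `[BH2:8][NH2:4]`, keeps B8 joined to N4. Each of these atoms now has two hydrogens and three neighbours, and neither bears a formal charge. The drawing gives B8-N4 a single line on both sides of the reaction.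

Counted from the complex of the two partners, the energies are electronic, at B3LYP-D3(BJ)/def2-SVP in the gas phase; how far a bond has come is measured by the share made of its change in Wiberg bond order from end to end of the path. 10.1 kcal/mol up to the saddle point, -15.6 kcal/mol from end to end of the path. At the saddle point H4-O5 measures 1.36 Å (bond order 0.29), H8-C6 measures 1.41 Å (bond order 0.40), H4-N4 measures 1.15 Å (bond order 0.60) and B8-H8 measures 1.36 Å (bond order 0.54). The 235 steps of its class, computed alike, have a median of 38% for how far the four forming and breaking bonds have come at the saddle point, and eight of ten lie between 34% and 40%; here it is 37% on the mean: this step lies inside that span. Cut in two at their median reaction energy, -17.5 kcal/mol, these steps part so: the more downhill half has its saddle points at a median of 36%, the other half at 39%: in this class the bonds have come less far at the saddle points of the more downhill steps; this step is of the less downhill half. Its class beside two others computed alike, in the order of their median reaction energies; each gives that median and the median of how far the bonds have come at the saddle points: 131 steps of the kind a 1,3-dipolar cycloaddition of an azomethine ylide to an alkyne: -67.7 kcal/mol, 20%; this step's own class, 235 steps: -17.5 kcal/mol, 38%; 227 steps of the kind a loss of carbon monoxide from a pyrrole-2,3-dione to an imidoylketene: +38.0 kcal/mol, 74%. On a next step of this step's class allow for 4 points to either side of the class's median: eight of ten or more of its steps lie within that; less far the more downhill that next step is. At the more reliable ωB97M-V/def2-TZVP the median reaction energy for the loss of carbon monoxide from a pyrrole-2,3-dione to an imidoylketene would be about +29 kcal/mol in place of +38.0 kcal/mol.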